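Which bonds change in this step, and what margin do I keep on a further step of the same class?

Let us begin with the groups that sit on the reacting atoms in the drawing: `C/[N:8]=[C:6](\c1cccnc1)[O:4][C:7](C)=O>>C[N:8]([C:6](c1cccnc1)=[O:4])[C:7](C)=O`.

The step drawn here, read from left to right, is a Mumm rearrangement.

On the left stands an isoimide. N8 carries a methyl group and is double-bonded to C6. C6 carries a pyridine ring, joined through a ring carbon with one further ring carbon between it and the ring nitrogen, and is single-bonded to O4. O4 bridges C6 and C7, and C7 is the carbonyl carbon of an acetyl group.

On the right stands an imide. N8 now has three carbon neighbours: its methyl carbon, C6 and C7. Both C6 and C7 are carbonyl carbons, with O4 as the oxygen on C6.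

The new bond is N8-C7, and O4-C7 is lost: the acetyl carbon C7 passes from O4 to N8. C6-O4 rises to a double bond, and C6-N8 drops to a single bond.

The geometries come from B3LYP-D3(BJ)/def2-SVP and stay the same at both levels; the comparison is of electronic energies in the gas phase; by reaction energy is meant the difference between the reactant and the product, each at its lowest located minimum. The reaction energy of this step is -18.8 kcal/mol at B3LYP-D3(BJ)/def2-SVP, -16.4 kcal/mol at B3LYP-D3(BJ)/def2-TZVP: the reaction energy shifts by +2.4 kcal/mol. Within the class, over 147 counted steps, shifts run from +1.2 kcal/mol to +2.8 kcal/mol in eight cases of ten, with a median of +2.1 kcal/mol; this step, one of those counted, lies inside that span. Given a further step of the class, add 2.1 kcal/mol to the value at B3LYP-D3(BJ)/def2-SVP, and the result estimates that step's reaction energy at B3LYP-D3(BJ)/def2-TZVP; 0.9 kcal/mol is the margin (how far that span reaches from its median); the margin tells how well the one level can stand in for the other in this class, not how accurate either is. For this step the rule yields -18.8 kcal/mol plus 2.1 kcal/mol, that is -16.7 kcal/mol, against -16.4 kcal/mol at B3LYP-D3(BJ)/def2-TZVP; the difference, 0.3 kcal/mol, is inside the margin.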